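The forecaster had the structures, the bonds that change, the level, the medium and the question, and nothing from the calculation: no energy, no length, no bond order. Everything in the first part of this note starts from the drawing alone. The step as drawn: `COC(=O)[C:1]#[N+:9][N-:4]C.CO[C:5](C)=[CH2:2]>>COC(=O)[C:1]1=[N:9][N:4](C)[C@:5](C)(OC)[CH2:2]1`

As drawn, from left to right, this step is a 1,3-dipolar cycloaddition of a nitrile imine to an alkene. Partner A is `C[N-:4][N+:9]#[C:1]C(=O)OC`, which bears C1, N4 and N9, and partner B is `[CH2:2]=[C:5](C)OC`, which bears C2 and C5. Partner A has an ester group on C1 and a methyl group on N4, with N9 between those two atoms. Partner B has a methoxy group and a methyl group on C5, and C2 is its methylene end. Two bonds form, C1-C2 and N4-C5, while C1-N9 drops from a triple to a double bond and C2-C5 drops to a single bond. The product ring has five atoms: C1, N9, N4, C5 and C2.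

The forecaster reasoned that the ester group should make C1 the electrophilic end of partner A. It reasoned that the methyl group should leave N4 as the nucleophilic end. The forecaster argued that the methoxy group would push density onto C2, and it pictured C5 as the carbon carrying positive character. The forecaster concluded that C2 should reach for C1 and that C1-C2 should form well ahead of N4-C5. It expected C1-C2 to be the tighter contact at the transition state, while N4-C5 would stay long. The forecaster thought N4 would close only once positive charge had built up on C5. It reasoned that this matched pairing and a strongly downhill overall change should hold the barrier down. The forecaster concluded that the transition state should lie early on the path.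

Now the saddle point itself. The optimised structure has a C1-C2 distance of 2.29 Å at the transition state. The forecast of 2.15 Å for C1-C2 came out 0.14 Å too short, which counts as a hit. The other new contact stands at an N4-C5 distance of 2.85 Å. The forecast of 2.55 Å for N4-C5 came out 0.30 Å too short. For scale, the product has a C1-C2 distance of 1.51 Å at the product end of the path and an N4-C5 distance of 1.48 Å.

Next, the bonds by order. The bond orders are of Wiberg's kind, in the IAO basis and the charges are IAO charges, at B3LYP-D3(BJ)/def2-SVP. The saddle point carries a C1-C2 bond order of 0.24 at the transition state and an N4-C5 bond order of 0.07. C1-C2 has covered 23% of the way to its product bond order, and N4-C5 has covered 8% of the way to its product bond order. On average the two forming bonds stand at 16% of their change in bond order. The blind forecast that the transition state would be early holds: the transition state is early. Elsewhere in the reacting ring the structure carries a C1-N9 bond order of 1.94 at the transition state, a C2-C5 bond order of 1.60 and an N4-N9 bond order of 1.53. A look along the whole path: the path has a single stage.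

Between the partners, partner A has taken up 0.14 e of charge at the transition state, and partner B has given up 0.14 e of charge at the transition state. On the orbital side, the calculation places the HOMO of partner B at -6.1 eV at B3LYP-D3(BJ)/def2-SVP and the LUMO of partner A at -1.3 eV at B3LYP-D3(BJ)/def2-SVP. The other pair has the HOMO of partner A at -6.5 eV at B3LYP-D3(BJ)/def2-SVP and the LUMO of partner B at 1.0 eV at B3LYP-D3(BJ)/def2-SVP. The gap from the HOMO of partner B to the LUMO of partner A at B3LYP-D3(BJ)/def2-SVP, 4.9 eV, is smaller than the gap from the HOMO of partner A to the LUMO of partner B at B3LYP-D3(BJ)/def2-SVP, 7.5 eV.

Now the energies. Unless something else is named, barriers are counted from the complex of the two partners and given in electronic energy, in the gas phase, at ωB97M-V/def2-TZVP//B3LYP-D3(BJ)/def2-SVP. Getting the partners into position has a price: the electronic distortion energy of partner A at B3LYP-D3(BJ)/def2-SVP in the gas phase, 11.5 kcal/mol, is larger than that of partner B, 2.6 kcal/mol. Set against that stands an electronic interaction energy of -12.6 kcal/mol between the two distorted partners at the transition state at B3LYP-D3(BJ)/def2-SVP in the gas phase. Over the whole step, the calculation arrives at a -66.2 kcal/mol reaction energy between the minima at the two ends of the path, in electronic energy at ωB97M-V/def2-TZVP//B3LYP-D3(BJ)/def2-SVP in the gas phase. The climb to the saddle comes out as a 12.6 kcal/mol barrier above the complex of the two partners, in electronic energy at ωB97M-V/def2-TZVP//B3LYP-D3(BJ)/def2-SVP in the gas phase. The blind forecast of 11.0 kcal/mol for the barrier in electronic energy above the complex of the two partners at ωB97M-V/def2-TZVP//B3LYP-D3(BJ)/def2-SVP in the gas phase came out 1.6 kcal/mol too low, which counts as a hit.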